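Notes to self on the loss of dihydrogen from `CC(C)NCO`. What the forecaster could see: the drawn structures on both sides, the list of bonds that change, the method and the medium. What it could not see: any energy, any length, any bond order of the calculation. Everything it said had to come from the drawing.

The drawing first, `C[CH:9](C)[NH:8][CH2:6]O>>C[C-:9](C)/[NH+:8]=[CH:6]\O.[H][H]`. C9 is the isopropyl carbon and carries H9 and two methyl groups. N8 sits between C9 and C6. C6 carries H6 and the hydroxyl group. H9-H6 forms, C9-H9 breaks and C6-H6 breaks. The products are `[H][H]` and `C[C-:9](C)/[NH+:8]=[CH:6]\O`, which is drawn with a formal negative charge on C9 and a formal positive charge on N8, next to a double bond from N8 to C6.

Now the reasoning of the forecast. The forecaster pictured the two hydrogens leaving in one act and bonding to each other. It reasoned that H6 would leave with hydride character, pushed out by the nitrogen lone pair. H9 was expected to leave as a proton. The forecaster thought that the carbanion left on C9 would get only weak support from the two methyl groups and the neighbouring nitrogen. The forecaster judged that a product with separated charges should be costly in the gas phase, so it expected a transition state that looks like the product. For the barrier, the forecaster argued that eliminations of this type would be expensive anyway, and that the charge separation should add to the cost. For the geometry, the forecaster assumed that making the carbanion would be the hard part, so it expected C9-H9 to be stretched beyond a symmetric case. The new bond between the hydrogens was expected to be short, close to a finished molecule.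

On to the calculated structure. The starting point has C9-H9 at 1.11 Å at the reactant end of the path and C6-H6 at 1.11 Å. At the saddle point the optimised geometry shows H9-H6 at 0.90 Å at the transition state; for reference, the free molecule ends up with H9-H6 at 0.77 Å at the product end of the path. On that distance, the blind forecast of 0.98 Å for H9-H6 at the transition state is 0.08 Å longer than the calculated value and counts as a hit. The breaking bond at the isopropyl carbon comes next, with C9-H9 at 1.84 Å. The forecast of 1.45 Å for C9-H9 is 0.39 Å shorter than the calculated value. Setting the two breaking bonds side by side, C6-H6 at the transition state, 1.74 Å, is shorter than C9-H9, 1.84 Å.

A convention before anything about bond orders: by bond order is meant the Wiberg bond order in the IAO basis, by charge the IAO charge, at B3LYP-D3(BJ)/def2-SVP. The saddle point carries a bond order of 0.66 for H9-H6 at the transition state, and the bond order of C9-H9 at the transition state, 0.25, and that of C6-H6, 0.28, are about the same. The bond from carbon to nitrogen, drawn single on both sides, has a bond order of 1.27 for C9-N8 at the transition state. How far has each bond come? C9-H9 has covered 74% of the way to its product bond order, and C6-H6 has covered 72% of the way to its product bond order. H9-H6 has covered 68% of the way to its product bond order. As a single figure, on average the three forming and breaking bonds stand at 71% of their change in bond order. Where the saddle point sits on the path: the blind forecast that the transition state would be late holds: the transition state is late. Regarding the course of the path, the path has a single stage, and along the path C9-H9 and C6-H6 change together.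

Energies close these notes, and they need their convention too: unless something else is named, an energy here is an electronic energy at ωB97M-V/def2-TZVP on geometries from B3LYP-D3(BJ)/def2-SVP in the gas phase, and a barrier is counted from the minimum at the reactant end of the path. The two ends of the path are separated by a reaction energy of 71.0 kcal/mol in electronic energy between the minima at the two ends of the path at ωB97M-V/def2-TZVP//B3LYP-D3(BJ)/def2-SVP in the gas phase. The geometry method on its own yields a barrier of 68.1 kcal/mol in electronic energy above the minimum at the reactant end of the path at B3LYP-D3(BJ)/def2-SVP in the gas phase. The reference single point on the same structures comes to a barrier of 78.5 kcal/mol in electronic energy above the minimum at the reactant end of the path at ωB97M-V/def2-TZVP//B3LYP-D3(BJ)/def2-SVP in the gas phase. For the height, the blind forecast of 85.0 kcal/mol for the barrier in electronic energy above the minimum at the reactant end of the path at ωB97M-V/def2-TZVP//B3LYP-D3(BJ)/def2-SVP in the gas phase lies 6.5 kcal/mol over the calculated value.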